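Start at the reactant end of the path, where the two molecules on the left of this reaction stand as drawn: `Brc1ccc([C:5]#[CH:3])cc1.C[B:4](Cl)[Cl:7]>>C[B:4](Cl)/[C:5](c1ccc(Br)cc1)=[CH:3]\[Cl:7]`. The alkyne carries a bromine-bearing benzene ring on C5, and its other carbon, C3, is the terminal one and holds a hydrogen. Boron B4 holds a methyl group and two chlorines, one of them Cl7, the chlorine with a label. On the right of the arrow B4 is bonded to C5, Cl7 is bonded to C3, and B4 holds its methyl group and the remaining chlorine. The ring with its bromine appears unchanged on both sides, attached to C5. The terminal hydrogen stays on C3. Reading the two sides, C5-B4 forms, C3-Cl7 forms and B4-Cl7 breaks. Between C5 and C3 the drawing has a triple bond on the left and a double bond on the right.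

The step drawn here, read from left to right, is a haloboration of an alkyne, boron and the halogen adding to one side over four centres.

Energies and bond orders enter here. The setting, unless another is named: electronic energy, B3LYP-D3(BJ)/def2-SVP, the gas phase, with a barrier measured from the complex of the two partners. The bond orders are of Wiberg's kind, in the IAO basis. The atoms to watch along the path are B4, C5, C3 and Cl7. For these atoms, once 25% of the stretch of the path in which the bonds change lies behind, the electronic energy at B3LYP-D3(BJ)/def2-SVP in the gas phase has come to 19.8 kcal/mol above the complex of the two partners; C5-B4 measures 2.03 Å (bond order 0.31), C3-Cl7 measures 2.65 Å (0.03), B4-Cl7 measures 1.85 Å (0.96).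

Where does the transition state lie on the stretch? The transition state is reached at 42% of the stretch of the path in which the bonds change. How high does it stand? The calculation gives a barrier of 23.6 kcal/mol at B3LYP-D3(BJ)/def2-SVP in the gas phase, in electronic energy, above the complex of the two partners. Beside it stands a barrier of 25.2 kcal/mol at ωB97M-V/def2-TZVP//B3LYP-D3(BJ)/def2-SVP in the gas phase, in electronic energy, above the complex of the two partners. Is the transition state early, central or late? Early or late is judged here by the bond orders: on average the three forming and breaking bonds have come 41% of their way at the transition state (early under 40%, late over 60%), which makes it central; the place on the way, in per cent of the stretch, is a second measure.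

Which of the changing bonds has come further at the transition state? At the transition state, C5-B4 is further along than C3-Cl7, and C5-B4 is further along than B4-Cl7 at the transition state.

Do the bonds change together or one after the other? Along the path C3-Cl7 lags behind C5-B4, and along the path C3-Cl7 and B4-Cl7 change together. Along the path the bonds change in one stage.

How far along the stretch does each bond reach the middle of its change? C5-B4 reaches half of its change at 35% of the stretch of the path in which the bonds change; C3-Cl7 reaches half of its change at 53% of that stretch; and B4-Cl7 reaches half of its change at 55% of that stretch.

On the left Cl7 is bonded to B4, and on the right to C3. How do the distances from Cl7 to B4 and to C3 stand past the transition state? Once 74% of the stretch of the path in which the bonds change lies behind, the electronic energy at B3LYP-D3(BJ)/def2-SVP in the gas phase has come to 7.7 kcal/mol above the complex of the two partners; C5-B4 measures 1.58 Å (bond order 0.89), C3-Cl7 measures 1.88 Å (0.91), B4-Cl7 measures 2.29 Å (0.35).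

From the point at 74% of that stretch the energy has 16.4 kcal/mol yet to fall to the minimum at the product end of the path. The step comes with a -8.7 kcal/mol reaction energy at B3LYP-D3(BJ)/def2-SVP in the gas phase, in electronic energy, between the minima at the two ends of the path.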